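`C/[N:1]=[CH:3]\[C:7](C)=[CH2:4].O=[CH:9]O`

The bonds we have to make are C4-H9 and N1-C9, and the bond we have to break is C9-H9, in the reaction we write up here: `C/[N:1]=[CH:3]\[C:7](C)=[CH2:4].O=[CH:9]O>>C[N:1]([C:9](=O)O)[CH:3]=[C:7](C)[CH3:4]`.

Let us read the left side slowly. In the first molecule, N1 carries a methyl group and is doubly bonded to C3; C3 is singly bonded to C7; and C7 carries a methyl group and is doubly bonded to the methylene carbon C4. In the second molecule, C9 carries a carbonyl oxygen, a hydroxyl group and the hydrogen H9. On the right we have one molecule. The former H9 now sits on C4, which has become a methyl group, and C9, with both of its oxygens, sits on N1.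

The chain between N1 and C4 changes as well. N1-C3 drops to a single bond, C7-C3 rises to a double bond, and C4-C7 drops to a single bond. Now we walk around the reacting atoms, from N1 to C3, C7, C4, H9, C9 and back to N1: at the transition state they form a ring of six atoms.

The drawing leaves us the height of the climb and the place of its top, and for those we go to the calculation. Two conventions go on the board. For the numbers, energies are given in electronic energy at B3LYP-D3(BJ)/def2-SVP in the gas phase, unless something else is named, and a barrier is counted from the complex of the two partners. For the bonds, bond orders are Wiberg bond orders in the IAO basis and charges are IAO charges.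

Along the path the bonds change in one stage.

Where on the path does the transition state lie? The transition state comes at 45% of the stretch of the path in which the bonds change, and judged by how far the bond changes have come, the transition state is early.

How high does it stand? The calculation gives a 59.8 kcal/mol barrier in electronic energy above the complex of the two partners at B3LYP-D3(BJ)/def2-SVP in the gas phase. Beside it stands a 63.2 kcal/mol barrier in electronic energy above the complex of the two partners at ωB97M-V/def2-TZVP//B3LYP-D3(BJ)/def2-SVP in the gas phase.

What lengths and bond orders do C4-H9, N1-C9 and C9-H9 have close to the top? 49% into the stretch of the path in which the bonds change, the electronic energy at B3LYP-D3(BJ)/def2-SVP in the gas phase stands at 58.1 kcal/mol above the complex of the two partners; C4-H9 is 1.31 Å long (bond order 0.57), N1-C9 is 1.99 Å long (0.46), C9-H9 is 1.45 Å long (0.35).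

Then we turn to C9 and its two neighbours in the change, H9 and N1. 99% into that stretch the energy stands at 2.7 kcal/mol; C4-H9 is 1.10 Å long (bond order 0.93), N1-C9 is 1.55 Å long (1.01), C9-H9 is 2.05 Å long (0.02). The point at 99% of that stretch is not the path's end: its energy stands 27.3 kcal/mol above the minimum at the product end of the path. The step as a whole has a -24.6 kcal/mol reaction energy in electronic energy between the minima at the two ends of the path at B3LYP-D3(BJ)/def2-SVP in the gas phase.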